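Read the structures as drawn: `CC/[N:8]=[C:3](\C)[O:7][C:2](=O)C(C)C>>CC[N:8]([C:3](C)=[O:7])[C:2](=O)C(C)C`. N8 carries an ethyl group and is double-bonded to C3. C3 also carries a methyl group and O7. O7 is bonded to C2, a carbonyl carbon that bears an isopropyl group.

The step drawn here, read from left to right, is a Mumm rearrangement.

What has to change? N8-C2 forms and O7-C2 breaks, so C2 passes from oxygen to nitrogen. In the same step, C3-O7 rises to a double bond and C3-N8 drops to a single bond. The ethyl, methyl and isopropyl groups stay on the atoms that carry them.

What has to be known before a barrier for this step can be quoted? First, where the structures come from. The saddle point and the minima on both sides were optimised at B3LYP-D3(BJ)/def2-SVP, and every other level here is a single point on those geometries. Second, what the energies count. Unless something else is named, an energy here is an electronic energy at B3LYP-D3(BJ)/def2-SVP in the gas phase and a barrier is counted from the reactant at its lowest located minimum.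

A barrier is always a barrier at some level, so the next thing to ask is how far the number differs from level to level on these structures. Which way, and by how much, does it shift at B3LYP/def2-SVP? Set against B3LYP-D3(BJ)/def2-SVP, B3LYP/def2-SVP//B3LYP-D3(BJ)/def2-SVP raises the barrier, counted from the reactant at its lowest located minimum, by 1.2 kcal/mol; both barriers are in electronic energy in the gas phase.

And the shift at the remaining level? Set against B3LYP-D3(BJ)/def2-SVP, M06-2X/6-311+G(d,p)//B3LYP-D3(BJ)/def2-SVP raises the barrier, counted from the reactant at its lowest located minimum, by 3.2 kcal/mol; both barriers are in electronic energy in the gas phase.

A shift still leaves the barrier itself unstated. How high is it at each level? Keeping the structures of the saddle point and of the minima on both sides as B3LYP-D3(BJ)/def2-SVP gave them, the barrier in electronic energy above the reactant at its lowest located minimum in the gas phase is 17.1 kcal/mol at B3LYP-D3(BJ)/def2-SVP, 18.3 kcal/mol at B3LYP/def2-SVP and 20.3 kcal/mol at M06-2X/6-311+G(d,p).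

The other end of the path needs the same check. What separates reactant and product at each of these levels, taken in the same order? The calculation gives a -18.3 kcal/mol reaction energy in electronic energy between the reactant and the product, each at its lowest located minimum at B3LYP-D3(BJ)/def2-SVP in the gas phase. Beside it stands a -15.3 kcal/mol reaction energy in electronic energy between the reactant and the product, each at its lowest located minimum at B3LYP/def2-SVP//B3LYP-D3(BJ)/def2-SVP in the gas phase. The third figure is a -17.0 kcal/mol reaction energy in electronic energy between the reactant and the product, each at its lowest located minimum at M06-2X/6-311+G(d,p)//B3LYP-D3(BJ)/def2-SVP in the gas phase.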